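`C[C@:2]1([C:8](N)=[O:1])[NH:5][CH2:6]1`

A: Start with the ring in which the bonds change. At the saddle point the reacting atoms O1, C8, C2, N5 and C6 form a ring of five atoms. The reactant is `C[C@:2]1([C:8](N)=[O:1])[NH:5][CH2:6]1`, an aziridine whose ring carbon C2 carries a methyl group and the amide carbon C8.

B: And the product?

A: It is `[H]/[N:5]=[C:2](\C)[CH2:6][O+:1]=[C-:8]N`, an open chain. O1, the amide oxygen, ends up on the methylene carbon C6.

B: Then take the bonds one at a time.

A: C6-O1 forms. C2-C8 breaks, so the amide carbon leaves the carbon that held it. C6-N5 breaks, and that opens the three-membered ring of the starting compound. C2-N5 rises to a double bond, which gives the imine as drawn.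

B: So C8 is left bonded to O1 and to the amino nitrogen only, drawn with a negative formal charge beside a positive one on O1. One bond forms and two break in a single step. Where was the geometry found?

A: The saddle point and the minima on both sides of it were optimised at B3LYP-D3(BJ)/def2-SVP; the other levels are single points on those structures.

B: Then the open questions are these. What does the dispersion term do to the barrier? What does the change of level do to it? How high is the barrier at each level? Fix the convention before any energy.

A: For the energies, what follows is electronic energy at B3LYP-D3(BJ)/def2-SVP in the gas phase wherever nothing else is named, with each barrier counted from the minimum at the reactant end of the path.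

B: The dispersion term, then.

A: For this saddle point, at B3LYP-D3(BJ)/def2-SVP, in electronic energy, the D3(BJ) dispersion term moves the barrier, counted from the minimum at the reactant end of the path, by 0.0 kcal/mol, which counts as about the same.

B: And the other level?

A: The calculation finds that in electronic energy in the gas phase, the change from B3LYP-D3(BJ)/def2-SVP to M06-2X/def2-TZVP//B3LYP-D3(BJ)/def2-SVP raises the barrier, counted from the minimum at the reactant end of the path, by 3.6 kcal/mol.

B: Now the barriers themselves, in the same order of levels.

A: On the geometries optimised at B3LYP-D3(BJ)/def2-SVP, the saddle point's and those of the minima on both sides, the barrier in electronic energy above the minimum at the reactant end of the path in the gas phase comes to 82.0 kcal/mol at B3LYP-D3(BJ)/def2-SVP, 82.0 kcal/mol at B3LYP/def2-SVP and 85.6 kcal/mol at M06-2X/def2-TZVP.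

B: That leaves the two ends of the path. What separates the product minimum from the reactant minimum at the geometry's own level?

A: The optimised minima yield a reaction energy in electronic energy between the minima at the two ends of the path at B3LYP-D3(BJ)/def2-SVP in the gas phase that comes to 38.2 kcal/mol.

B: With the dispersion term left out?

A: The single points then have a reaction energy in electronic energy between the minima at the two ends of the path at B3LYP/def2-SVP//B3LYP-D3(BJ)/def2-SVP in the gas phase that comes to 37.0 kcal/mol.

B: And at the third level?

A: There the same two minima show a reaction energy in electronic energy between the minima at the two ends of the path at M06-2X/def2-TZVP//B3LYP-D3(BJ)/def2-SVP in the gas phase that comes to 38.7 kcal/mol.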